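The reaction as drawn, `CC(=O)[C:7]1=[CH:13][CH2:12][CH2:3][CH:2]=[C:6]1C.N#C/[CH:9]=[CH:4]\C#N>>CC(=O)[c:7]1[cH:13][cH:12][cH:3][cH:2][c:6]1C.N#C[CH2:9][CH2:4]C#N`, pairs a six-membered ring carrying an acetyl group on C7 and a methyl group on C6 with an alkene carrying one cyano group on each of C9 and C4. The step drawn here, read from left to right, is a transfer of two hydrogens from a dihydroarene to an alkene, drawn as one step. The dihydroarene has two ring double bonds, C7-C13 and C2-C6, joined through the C6-C7 single bond. The two remaining ring atoms, C12 and C3, are neighbouring methylene carbons: C12 stands next to C13 and holds H12 with one further hydrogen, and C3 stands next to C2 and holds H3 with one further hydrogen. The alkene is the cis isomer as drawn, and each of its carbons, C9 and C4, bears one hydrogen beside its cyano group. Hydrogen H12 passes from C12 to C9: C12-H12 breaks and H12-C9 forms. Hydrogen H3 passes from C3 to C4: C3-H3 breaks and H3-C4 forms. In the same step, C9-C4 drops to a single bond and C12-C3 gains double-bond character. Around the ring, C12-C13, C3-C2 and C6-C7 gain double-bond character, and C7-C13 and C2-C6 give up double-bond character. The new ring is a benzene ring in which C12 and C3 each bear one hydrogen, and the other product has C9 and C4 each bearing two hydrogens and a cyano group. Both barriers start from the separated molecules; B3LYP-D3(BJ)/def2-SVP, gas phase, is the level of geometries, harmonic frequencies and energies alike; in this class two molecules meet at the saddle point. A barrier with zero-point energy is the electronic barrier plus the change in the energy that vibrations retain at absolute zero. On this step a correction of -3.5 kcal/mol links the electronic barrier, 19.1 kcal/mol, to the barrier with zero-point energy, 15.6 kcal/mol. 50 steps of the class are counted: their median correction is -3.1 kcal/mol, and four of five run from -3.6 kcal/mol to -2.4 kcal/mol; this step's correction lies inside that range. Take 3.1 kcal/mol off a further step's electronic barrier to estimate its barrier with zero-point energy; of the class's counted steps at least four in five lay within the margin, 0.7 kcal/mol. For this step the median correction gives 16.0 kcal/mol, the computed barrier 15.6 kcal/mol: a gap of 0.4 kcal/mol, inside the margin. With the geometries unchanged, a better level, ωB97M-V/def2-TZVP, gives this step an electronic barrier of 30.1 kcal/mol.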